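`C1CC([C@@H:1]([CH2:8][CH:2]=[CH2:7])[CH:5]=[CH2:6])C1>>C1CC(/[CH:1]=[CH:5]\[CH2:6][CH2:7][CH:2]=[CH2:8])C1`

`O=[N+]([O-])[C@H:1]([CH2:8][CH:2]=[CH2:7])[CH:5]=[CH2:6]>>O=[N+]([O-])/[CH:1]=[CH:5]\[CH2:6][CH2:7][CH:2]=[CH2:8]`

The two reactions shown share their class: either one, taken from left to right as drawn, is a Cope rearrangement.

The single change between the two structures is the group on C1: a cyclobutyl ring, bound through one of its carbons, in the cyclobutyl member, and a nitro group, bound through its nitrogen, in the nitro member. On the left-hand side of each reaction, C1 is a stereocentre that carries this group, one hydrogen, a vinyl unit made of C5 and C6, and an allyl unit in which C8 is the methylene carbon attached to C1, and C2 and C7 form the double bond. On the right-hand side stands an open chain running C1, C5, C6, C7, C2, C8, with the group at its C1 end and a cis double bond between C1 and C5. For both members, the C7-C6 bond forms and the C8-C1 bond breaks. C1-C5 and C2-C8 rise to double bonds, while C5-C6 and C7-C2 drop to single bonds. The stereocentre at C1 is gone on the right-hand side. On both sides the group sits directly on C1, an atom of the breaking bond C8-C1.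

Either member's reaction energy is a difference between the reactant and the product, each at its lowest located minimum: right-hand side less left-hand side; lower means more negative or less positive, and a lower member is named only where the two differ by more than 1.0 kcal/mol; the same structures, optimised at B3LYP-D3(BJ)/def2-SVP, are used for both kinds of energy, and the harmonic frequencies come from that level; neither the level nor the medium changes: each number is a reaction energy at B3LYP-D3(BJ)/def2-SVP in the gas phase; the conditions behind a free energy are an ideal gas at 1 atm for each molecule, and 298.15 K.

For the reaction energy in electronic energy the calculation returns -1.4 kcal/mol for the cyclobutyl member and 0.7 kcal/mol for the nitro member; the difference comes to 2.1 kcal/mol, and the lower value belongs to the cyclobutyl member.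

Taken in free energy, the reaction energy is -1.7 kcal/mol in the cyclobutyl member's case and 1.3 kcal/mol in the nitro member's: a difference of 3.0 kcal/mol, and the cyclobutyl member lies lower.

Subtracting the cyclobutyl member's reaction energy from the nitro member's gives the energy of a formal exchange: the nitro member's reaction forwards, the cyclobutyl member's backwards.

The shifts from electronic energy to free energy are -0.3 kcal/mol (the cyclobutyl member) and +0.6 kcal/mol (the nitro member); the difference between the two changes by 0.9 kcal/mol, from +2.1 kcal/mol to +3.0 kcal/mol.

From 172 reactions of this class 218 pairs were formed and counted: this change of the kind of energy shifts a reaction energy by 0.6 kcal/mol and the difference within a pair by 0.7 kcal/mol, median sizes; in eight pairs out of ten the difference changes by at most 1.1 kcal/mol; ranking is possible in electronic energy for 157 pairs: in free energy the ranking comes out the same in 135, opposite in none, too close to call in 22; that count includes this pair.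

On a further pair from this class, the difference in free energy can be put equal to the one in electronic energy, a rule that is off by 1.1 kcal/mol or less eight times out of ten; the lower member stays the lower in 135 of 157 pairs that can be ranked; here the difference is no steadier than a single reaction energy, whose median shift is 0.6 kcal/mol against 0.7 kcal/mol; the 1.1 kcal/mol reflects how the differences scatter, not how accurate the harmonic treatment is.

For this pair the rule is off by 0.9 kcal/mol, a miss within the 1.1 kcal/mol that covers eight pairs in ten; the cyclobutyl member stays the lower member, in electronic energy and in free energy.

How often such an estimate holds was counted on some computed cases of the class; for further cases it may hold less often.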